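As drawn in `CC[C:9](CC)=[CH:1][CH2:5][N:2]=[N+:4]=[N-:7]>>CC[C:9](CC)([CH:1]=[CH2:5])[N:7]=[N+:4]=[N-:2]`, two ethyl groups sit on C9, which bears no hydrogen and is joined by a double bond to C1. C1 carries one hydrogen and is bonded to the methylene carbon C5, and C5 holds the azide group through N2. The azide nitrogens stand in the sequence N2, N4, N7, with a formal positive charge on the central N4 and a formal negative charge on the terminal N7. As drawn, from left to right, this step is a [3,3]-sigmatropic shift of an allylic azide (Winstein rearrangement). The new bond is N7-C9, drawn between the terminal nitrogen and the carbon with the two ethyl groups, and N2-C5 breaks. C1-C9 drops to a single bond, and C5-C1 rises to a double bond. The product `[CH2:5]=[CH:1][C:9](CC)(CC)[N:7]=[N+:4]=[N-:2]` has a vinyl group, made up of C1 with its one hydrogen and C5 as a methylene end, and C9 now bears that vinyl group, the two ethyl groups and the azide through N7. N2 is now the terminal nitrogen and has the formal negative charge. In this class one molecule passes through the saddle point; its barriers here are measured from the reactant at its lowest located minimum, at B3LYP-D3(BJ)/def2-SVP, gas phase, on that level's own geometries and harmonic frequencies. A barrier with zero-point energy is the electronic barrier plus the change in the energy that vibrations retain at absolute zero. This step has an electronic barrier of 23.0 kcal/mol; with zero-point energy it stands at 21.6 kcal/mol: a correction of -1.4 kcal/mol. 71 of this class's steps give a median correction of -1.4 kcal/mol; their middle four fifths span -1.6 kcal/mol to -1.1 kcal/mol; the step told here lies inside that range. For a further step of the class: its electronic barrier less 1.4 kcal/mol, margin 0.3 kcal/mol: enough in at least four of five counted steps. On this step the rule predicts 21.6 kcal/mol, the calculation finds 21.6 kcal/mol, 0.0 kcal/mol away, inside the margin.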